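The forecaster's eye went to the nitro group in this step: `O=[N+]([O-])/[C:7](=[CH:9]\CCC[CH:4]=[CH2:5])[CH:8]=[CH2:6]>>O=[N+]([O-])[C:7]1=[CH:8][CH2:6][CH2:5][C@@H:4]2CCC[C@H:9]21`. The step drawn here, read from left to right, is an intramolecular Diels-Alder reaction.

The structures can be read directly. The diene runs through C6, C8, C7 and C9, with one double bond between C6 and C8 and another between C7 and C9. The nitro group sits on C7. A chain of three methylene groups ties C9 to C4, and C4 carries the terminal double bond to C5. Two bonds form, C9-C4 and C6-C5. C7-C8 rises to a double bond, while C9-C7, C8-C6 and C4-C5 drop to single bonds. The drawn product is a six-membered ring fused to a five-membered ring.

The forecaster reasoned that the nitro group would make the diene electron-poor. It reasoned that the two new bonds should then form to different extents. To the forecaster, C9 would be the electrophilic position of a nitroalkene. The forecaster also thought that the tether would pull C4 toward C9 and keep the two close. It pictured C6 and C5 as free ends that would have to swing together over a longer distance. The forecaster concluded that C9-C4 should be distinctly the shorter bond at the transition state, and it expected C6-C5 to be the longer one.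

The barrier was reasoned through in the same way. The forecaster judged that a concerted cycloaddition of a simple diene with an unactivated alkene would carry a fairly high intrinsic cost. It thought the nitro group would lower that cost somewhat by polarizing the diene. It also thought the tether should help by removing the need to bring two molecules together. Against that, the trans ring fusion was expected to force the tether into an awkward geometry, and that should add to the barrier. The forecaster concluded that these effects would net out to a single figure above the reactant minimum. It judged that the forming bonds would be partly made and the diene only partly delocalized into the new ring, so the transition state should sit in the central region.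

Now to the calculation. What follows is electronic energy at ωB97M-V/def2-TZVP on geometries from B3LYP-D3(BJ)/def2-SVP in the gas phase, with each barrier counted from the minimum at the reactant end of the path, wherever nothing else is named. The path runs in one stage, and its saddle point carries a single imaginary frequency of 459i cm-1. For the open chain to reach that saddle point, the calculation gives a barrier that comes to 23.1 kcal/mol in electronic energy above the minimum at the reactant end of the path at ωB97M-V/def2-TZVP//B3LYP-D3(BJ)/def2-SVP in the gas phase. The blind forecast of 25.0 kcal/mol for the barrier in electronic energy above the minimum at the reactant end of the path at ωB97M-V/def2-TZVP//B3LYP-D3(BJ)/def2-SVP in the gas phase lies 1.9 kcal/mol over the calculated value and counts as a hit. Over the whole step from open chain to bicyclic product, the computed result is a reaction energy of -42.8 kcal/mol in electronic energy between the minima at the two ends of the path at ωB97M-V/def2-TZVP//B3LYP-D3(BJ)/def2-SVP in the gas phase.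

Next come the two new bonds. The optimised structure at the saddle point has C9-C4 at 2.16 Å at the transition state. The forecast of 2.15 Å for C9-C4 is 0.01 Å shorter than the calculated value and counts as a hit. The other new bond appears as C6-C5 at 2.33 Å. The forecast of 2.40 Å for C6-C5 is 0.07 Å longer than the calculated value and counts as a hit. Set side by side, C6-C5 at the transition state, 2.33 Å, is longer than C9-C4, 2.16 Å. The finished ring system has C9-C4 at 1.54 Å at the product end of the path and C6-C5 at 1.54 Å.

The last question is where the saddle point lies between the two ends. Charges are IAO charges and bond orders are Wiberg bond orders in the IAO basis, at B3LYP-D3(BJ)/def2-SVP. The new bonds show a bond order of 0.37 for C9-C4 at the transition state and a bond order of 0.33 for C6-C5. In the same structure the old framework has a bond order of 1.31 for C7-C8, a bond order of 1.41 for C9-C7 and a bond order of 1.56 for C8-C6. The alkene unit of the chain shows a bond order of 1.52 for C4-C5. In the motion across the saddle point, of the stretching of the two forming bonds in the imaginary mode, C9-C4 makes up 45%. Bond by bond, C9-C4 stands at 37% of its change in bond order at the transition state, and C6-C5 stands at 33% of its change in bond order. On average the two forming bonds stand at 35% of their change in bond order. The blind forecast that the transition state would be central does not hold: the saddle point is early.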